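`C/[CH:3]=[CH:1]/[CH:6]=[CH2:4].CCC[CH:7]=[O:9]`

Start with the bonds you have to make, C4-C7 and C3-O9, and read them off the reaction as drawn: `C/[CH:3]=[CH:1]/[CH:6]=[CH2:4].CCC[CH:7]=[O:9]>>CCC[C@@H:7]1[CH2:4][CH:6]=[CH:1][C@@H:3](C)[O:9]1`. Around them the drawing shifts too: C7-O9 drops to a single bond, C4-C6 and C1-C3 each drop to a single bond, and C6-C1 rises to a double bond. Count round the product and you find a ring of six atoms.

Now make one change. The diene above, `[CH2:4]=[CH:6]/[CH:1]=[CH:3]/C`, carries a methyl group on C3. Replace that group by a methylthio group and you have `[CH2:4]=[CH:6]/[CH:1]=[CH:3]/SC`, with the same aldehyde partner, `CCC[CH:7]=[O:9]`. We will call these the methyl member and the methylthio member. Where does the change sit? On an atom that gains a bond: C3 is one end of the new bond C3-O9, while C4-C7 lies at the other end of the diene, with C1 and C6 in between. So what do you want to know? What happens to the barrier? How far has each new bond come at the transition state? How evenly do the two form, and where does the step end?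

Take the barrier to begin with. For the energies, the setting, unless another is named: electronic energy, ωB97M-V/def2-TZVP//B3LYP-D3(BJ)/def2-SVP, the gas phase, with a barrier measured from the separated molecules. How high is the barrier in each member? In the calculation, going from the methylthio member to the methyl member raises the barrier in electronic energy above the separated molecules at ωB97M-V/def2-TZVP//B3LYP-D3(BJ)/def2-SVP in the gas phase by 1.3 kcal/mol, from 23.5 kcal/mol to 24.8 kcal/mol.

Now the transition states. At each one the reacting atoms form a ring of six atoms, and the shape is exo. To follow the bonds you need one definition: by bond order is meant the Wiberg bond order in the IAO basis, at B3LYP-D3(BJ)/def2-SVP. Begin at the changed carbon. How far has C3-O9 come? The share of its change in bond order that C3-O9 has made at the transition state of the methylthio member, 26%, is smaller than that at the transition state of the methyl member, 33%. Now go to the other end of the diene, to C4-C7, and to the mean of the two forming bonds: the two members are about the same in the mean share of their change in bond order that the two forming bonds have made and the share of its change in bond order that C4-C7 has made, all at the transition state. How do the two bonds compare inside the methylthio member? C4-C7 is further along than C3-O9 at the transition state of the methylthio member. How evenly do the bonds change? The synchronicity at the transition state of the methyl member, 0.82, is larger than that at the transition state of the methylthio member, 0.65. And where does the step end? The reaction energy in electronic energy between the separate, relaxed molecules of the two sides at ωB97M-V/def2-TZVP//B3LYP-D3(BJ)/def2-SVP in the gas phase for the methyl member, -27.0 kcal/mol, is higher than that for the methylthio member, -29.7 kcal/mol. Finally, back to the barrier: the barrier in electronic energy above the separated molecules at B3LYP-D3(BJ)/def2-SVP in the gas phase for the methylthio member, 18.5 kcal/mol, is lower than that for the methyl member, 20.3 kcal/mol.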